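I take the drawing in front of me: `CO[C@H:8]([CH:9]=[CH2:6])[CH2:2][C:4](Cl)=[CH2:7]>>CO/[CH:8]=[CH:9]/[CH2:6][CH2:7][C:4](Cl)=[CH2:2]`. The forecaster pictured one array of six atoms: C6, C9, C8, C2, C4 and C7.

I read the drawing for myself before going on. C8 carries the methoxy group and is bonded to C9 and C2. C4 carries the chlorine. C9 and C6 share a double bond, and so do C4 and C7. C8-C2 breaks and C6-C7 forms. C9-C8 rises to a double bond, and so does C2-C4. C6-C9 drops to a single bond, and so does C4-C7. I commit to that bookkeeping.

As drawn, from left to right, this step is a Cope rearrangement.

Now the forecaster's reasoning, step by step. The forecaster reasoned that the methoxy group on C8 would weaken the breaking bond. It reasoned that the oxygen lone pair would ease the partial radical or cationic character at C8. It expected that same lone pair to conjugate with the new double bond in the product. The chlorine on C4 was thought to give the delocalised allylic fragment mild help at the transition state. The forecaster concluded that the barrier should sit below that of a plain hexadiene.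

Then the geometry. The forecaster argued that a donor on C8 would pull the transition state toward a looser, more dissociative structure. It expected C8-C2 to be stretched well beyond C6-C7. It expected C6-C7 to stay near the usual value for such an array. The forecaster reasoned that bond breaking should be advanced while bond making should lag, and that the product should be only moderately more stable than the reactant. It concluded that the transition state should be central.

I turn to the calculation and stay at the saddle point. The reacting atoms form a ring of six atoms there, in a chair. The motion across it is a single imaginary frequency of 534i cm-1. The path has a single stage. C6-C7 makes up 44% of the stretching of the two forming and breaking bonds in the imaginary mode, and C8-C2 makes up 56% of the stretching of the two forming and breaking bonds in the imaginary mode.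

I take the breaking bond now. It starts as C8-C2 at 1.55 Å at the reactant end of the path, and the optimised saddle point has C8-C2 at 2.05 Å at the transition state. The forecast of 2.18 Å for C8-C2 is 0.13 Å longer than the calculated value and counts as a hit.

The new bond is my next stop. It ends as C6-C7 at 1.54 Å at the product end of the path, and the saddle point has C6-C7 at 2.16 Å at the transition state. The forecast of 2.05 Å for C6-C7 is 0.11 Å shorter than the calculated value and counts as a hit. But the guess that C8-C2 would be stretched well beyond C6-C7 does not hold: C8-C2 is the shorter of the two at the saddle point.

How high is the climb? Unless something else is named, an energy here is an electronic energy at ωB97M-V/def2-TZVP on geometries from B3LYP-D3(BJ)/def2-SVP in the gas phase and a barrier is counted from the reactant at its lowest located minimum. The calculation gives a barrier that comes to 37.0 kcal/mol above the reactant at its lowest located minimum, in electronic energy at ωB97M-V/def2-TZVP//B3LYP-D3(BJ)/def2-SVP in the gas phase. The blind forecast of 29.0 kcal/mol for the barrier in electronic energy above the reactant at its lowest located minimum at ωB97M-V/def2-TZVP//B3LYP-D3(BJ)/def2-SVP in the gas phase lies 8.0 kcal/mol under the calculated value.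

And where does the step end? It ends at a reaction energy of -3.5 kcal/mol between the reactant and the product, each at its lowest located minimum, in electronic energy at ωB97M-V/def2-TZVP//B3LYP-D3(BJ)/def2-SVP in the gas phase.

I go back to the saddle point for the electrons. The bond orders are of Wiberg's kind, in the IAO basis and the charges are IAO charges, at B3LYP-D3(BJ)/def2-SVP. I look at the two ends of the new bond. One end starts as C6 with a charge of -0.27 e at the reactant end of the path, then comes C6 with a charge of -0.25 e at the transition state. The other end starts as C7 with a charge of -0.31 e at the reactant end of the path, then comes C7 with a charge of -0.28 e at the transition state.

Now I walk round the ring. The two sigma bonds in play have C6-C7 with a bond order of 0.41 and C8-C2 with a bond order of 0.48. The next pair round the ring has C9-C8 with a bond order of 1.32 and C2-C4 with a bond order of 1.38. The remaining pair has C6-C9 with a bond order of 1.51 and C4-C7 with a bond order of 1.46.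

How far has each sigma bond come? C6-C7 has made 42% of its change in bond order, and C8-C2 has made 50% of its change in bond order. On average the two forming and breaking bonds stand at 46% of their change in bond order. The blind forecast that the transition state would be central holds: this is a central transition state.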